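I start at the metal, and I draw the whole step. `[Cu:1]<-1([B:3]2OCCO2)(<-[CH2:2]=[CH:4]1Cc1cc(c(OC(=O)/C=C/c2ccccc2)cc1)OC)<-[P:5](C)(C)C>>[Cu:1]([C@@H:4](Cc1ccc(c(OC)c1)OC(/C=C/c1ccccc1)=O)[CH2:2][B:3]1OCCO1)<-[P:5](C)(C)C`. The ligands of Cu1 at the start include trimethylphosphine and a boryl group. Cu1 also holds the alkene C2-C4 side-on. B3 sits in a dioxaborolane ring. C2 is the terminal carbon of that alkene. C4 carries a methylene group that leads to an arene. That arene bears a methoxy group and a cinnamate ester on neighbouring ring carbons. In the end drawing, Cu1 keeps the phosphine and holds C4, which is now a stereocentre. C2 carries the boryl ring there. The change drawn is an insertion of an alkene into a copper-boron bond that leaves copper on the inner carbon. Now I list what the drawing leaves open. Which end of the alkene takes boron? Does the alkene of the cinnamate join in? Which spin state do I take? What do Cu1-B3 and Cu1-C2 do at the transition state? How far above the start does the path go, and where does it end? I take these in turn. As the drawing has it, C2-B3 forms while Cu1-B3 and Cu1-C2 break. The drawing fixed the direction of addition, the calculation did not choose it, and the direction that puts Cu1 on C2 is not part of this account. No other reactive group of the molecule was examined. The complex was taken as a singlet at all three points. Next comes the shape at the three points. The neural network potential OrbMol v2 gave the energies and structures; OrbMol v2 aims to copy ωB97M-V/def2-TZVPD, and a small network taught at this level on similar steps corrected energies and geometries alike. I begin with the alkene. Before the step C4-C2 is 1.37 Å, at the saddle point 1.49 Å, after the step 1.56 Å. Then I go around the metal. Cu1-B3 is 2.04 Å before the step and 2.06 Å at the saddle. At the transition state Cu1-C2 reads 2.00 Å; it is 2.07 Å before the step and 3.00 Å after the step. Before the step Cu1-C4 is 2.15 Å, at the transition state 2.00 Å, after the step 1.98 Å. Cu1-P5 goes from 2.27 Å through 2.17 Å in the transition structure to 2.21 Å. Then I turn to the new bond. C2-B3 is 1.55 Å after the step. No length is given for C2-B3 in the transition structure, where the method is less certain. Now I turn to the energies. Barriers count from the first minimum, as gas-phase electronic energy. The path passes through a saddle point 15.2 kcal/mol above the start. One initial conformer lies behind the barrier. I finish at the end of the path. The second minimum sits 16.1 kcal/mol below the first.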